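What sits where, before anything is computed? In `c1ccc([C:1]#[N+:4][S-:6])cc1` C1 carries a phenyl ring and is bonded to N4, and N4 is bonded to S6, a terminal sulfur with a formal negative charge and no group on it. In `CCC[CH:7]=[CH2:3]` the double bond joins C7, which bears a propyl chain, to C3, a methylene end with no substituent. The three-atom unit has two ends and the alkene has two ends, and that is enough to open a fork.

Which atoms meet on each branch? The substituted carbon at carbon path is drawn as `c1ccc([C:1]#[N+:4][S-:6])cc1.CCC[CH:7]=[CH2:3]>>CCC[C@H:7]1[C:1](c2ccccc2)=[N:4][S:6][CH2:3]1`: C1-C7 forms and S6-C3 forms. The substituted carbon at sulfur path is drawn as `c1ccc([C:1]#[N+:4][S-:6])cc1.CCC[CH:7]=[CH2:3]>>CCC[C@H:7]1[S:6][N:4]=[C:1](c2ccccc2)[CH2:3]1`: C1-C3 forms and S6-C7 forms. On both branches the C3-C7 bond drops to a single bond, and C1-N4 goes from drawn triple to drawn double. Each product holds a five-membered ring.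

What could the structures alone suggest about these two pairings? The forecaster reasoned that the phenyl ring on C1 would get in the way of the propyl chain if C7 came up to C1. It reasoned that the sulfur end would leave that chain unencumbered. The forecaster thought that the highest occupied orbital of the alkene would be weighted toward C3. The forecaster argued that C3 should therefore reach toward C1, the electrophilic end of the dipole. Both arguments would point the same way. The forecaster expected that the substituted carbon at sulfur path would have the lower barrier.

A claim like that needs energies, and they come with a convention: unless something else is named, barriers are counted from the separated molecules and given in electronic energy, in the gas phase, at ωB97M-V/def2-TZVP//B3LYP-D3(BJ)/def2-SVP. The blind forecast that the substituted carbon at sulfur path would have the lower barrier does not hold: the barrier in electronic energy above the separated molecules at ωB97M-V/def2-TZVP//B3LYP-D3(BJ)/def2-SVP in the gas phase on the substituted carbon at sulfur path, 9.3 kcal/mol, and that on the substituted carbon at carbon path, 9.9 kcal/mol, are about the same.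

Can the transition states themselves tell the two branches apart? What has to be known next is how the bonds stand at each saddle point, and for that bond orders are Wiberg bond orders in the IAO basis, at B3LYP-D3(BJ)/def2-SVP. How far has each forming bond come? C1-C7 has made 29% of its change in bond order at the transition state of the substituted carbon at carbon path, and S6-C3 has made 27% of its change in bond order. Turning to the rival branch, C1-C3 has made 28% of its change in bond order at the transition state of the substituted carbon at sulfur path, and S6-C7 has made 24% of its change in bond order. Where, then, do these saddle points stand along their paths? The transition state is early in both paths. Taken as whole events, do the two bond-forming patterns part company? The two paths are about the same in the mean share of their change in bond order that the two forming bonds have made and the synchronicity, all at the transition state.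

How much separates the two barriers, stated as a single figure? The barrier in electronic energy above the separated molecules at ωB97M-V/def2-TZVP//B3LYP-D3(BJ)/def2-SVP in the gas phase of the substituted carbon at carbon path and that of the substituted carbon at sulfur path lie 0.6 kcal/mol apart, which counts as about the same. The substituted carbon at sulfur path and the substituted carbon at carbon path lie too close to name a winner.

A sceptic will also ask what the same two barriers come to at the level that supplied the geometries. The barrier in electronic energy above the separated molecules at B3LYP-D3(BJ)/def2-SVP in the gas phase on the substituted carbon at sulfur path, 4.7 kcal/mol, and that on the substituted carbon at carbon path, 5.7 kcal/mol, are about the same.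

One question remains, and it concerns the far end of each branch: what do the two ring products come to, measured from the starting molecules? The reaction energy in electronic energy between the separate, relaxed molecules of the two sides at ωB97M-V/def2-TZVP//B3LYP-D3(BJ)/def2-SVP in the gas phase on the substituted carbon at sulfur path, -53.2 kcal/mol, is lower than that on the substituted carbon at carbon path, -51.8 kcal/mol.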